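Which bonds are new and which are gone in the step `Clc1cccc(/[CH:5]=[CH:1]/[CH2:8][O:4][C:7]#[N:2])c1>>Clc1cccc([C@@H:5]([N:2]=[C:7]=[O:4])[CH:1]=[CH2:8])c1`, and what stands at its reacting atoms?

In the reactant, C5 bears a meta-chlorophenyl ring and one hydrogen, C1 bears one hydrogen, and C8 is a methylene carbon bearing O4. As drawn, from left to right, this step is a [3,3]-sigmatropic rearrangement of an allylic cyanate or thiocyanate to an isocyanate or isothiocyanate. The reactant is the allylic cyanate: O4 joins C8 to C7, and C7 is triply bonded to the terminal nitrogen N2, which gives a six-atom chain running C5, C1, C8, O4, C7, N2, with a trans double bond between C5 and C1. The product is the allylic isocyanate: C5 carries a hydrogen, the aryl ring, N2 and C1, four different groups, and is a stereocentre as drawn. O4 is the terminal atom of the isocyanate group, and C8 is the terminal methylene of a vinyl group on C5. On the product side N2-C5 is the new bond, and it joins the two ends of the chain. O4-C8 breaks. C1-C5 drops to a single bond, and C8-C1 rises to a double bond. C7-O4 rises to a double bond, and N2-C7, triple in the reactant, is a double bond in the product.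

Only the level of the energy changes: the geometries are those of B3LYP-D3(BJ)/def2-SVP; a reaction energy is the difference between the reactant and the product, each at its lowest located minimum; electronic energies in the gas phase are used throughout. This step's reaction energy is -26.0 kcal/mol at B3LYP-D3(BJ)/def2-SVP and -23.7 kcal/mol at ωB97M-V/def2-TZVP; the shift is +2.3 kcal/mol. In this class, with 378 steps counted, the shift has its median at +5.6 kcal/mol; +2.3 kcal/mol to +8.8 kcal/mol holds eight of ten; among those counted, this step lies at the lower end of that span. For a further step in this class, its reaction energy at B3LYP-D3(BJ)/def2-SVP plus 5.6 kcal/mol stands for the one at ωB97M-V/def2-TZVP, usually to within 3.3 kcal/mol, that span's farthest reach from its median; the margin is on the shift between the two levels alone, not on how accurate either level is. For this step the rule yields -26.0 kcal/mol plus 5.6 kcal/mol, that is -20.4 kcal/mol, where ωB97M-V/def2-TZVP gives -23.7 kcal/mol; the difference, 3.3 kcal/mol, is inside the margin.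

How often such an estimate holds was counted on some computed cases of the class; for further cases it may hold less often.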